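An isopropyl group on a positively charged nitrogen, an amino group on a negatively charged carbon: that is what you find at the reacting atoms of `C[CH:5](C)[N@H+:6](N)/C=[C-:8]/N>>C[CH:5](C)/[C:8](N)=C\[NH:6]N`. The steps classed with this one are steps that start from one molecule, taken from a public data set and computed anew; they share one pattern of bonds with it: a carbon-carbon bond forms and a carbon-nitrogen bond breaks. Membership goes by the changing bonds and by which of them share an atom, not by what else the molecule bears; the largest member has 10 non-hydrogen atoms.

What is the reactant, then? It is one molecule with two formal charges, plus on N6 and minus on C8, and no net charge. N6 carries four substituents: a hydrogen, an amino group, the isopropyl group through C5, the carbon that holds the two methyl groups, and a vinyl carbon with one hydrogen. That vinyl carbon is joined by a double bond to C8, and C8 carries an amino group and no hydrogen. Which atoms should you watch? Watch C5, N6 and C8: the vinyl carbon stands between N6 and C8, and C5 hangs on N6. Which bonds change? There are two: C5-C8 forms and C5-N6 breaks, and C5 is the atom they share. What is new in the product? C8 now bears the isopropyl group beside its amino group, N6 bears a hydrogen, an amino group and the vinyl carbon, and both formal charges are gone.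

Geometries from B3LYP-D3(BJ)/def2-SVP; on them electronic energies in the gas phase, barriers from the minimum at the reactant end of the path. This step's barrier is 45.8 kcal/mol at M06-2X/def2-TZVP and 45.3 kcal/mol at ωB97M-V/def2-TZVP: it moves by -0.5 kcal/mol. Of its class 155 steps are computed alike: for them that move has a median of -0.4 kcal/mol, and eight of ten lie between -1.3 kcal/mol and +1.2 kcal/mol: this step lies inside that span. The class's median move is small, -0.4 kcal/mol, so it is the allowance that counts; the barrier at ωB97M-V/def2-TZVP of a next step computed alike is estimated by its barrier at M06-2X/def2-TZVP with the class's median added, give or take 1.6 kcal/mol: it held in eight of ten or more of these steps. This step's own barriers, 45.8 kcal/mol at M06-2X/def2-TZVP and 45.3 kcal/mol at ωB97M-V/def2-TZVP, differ by 0.5 kcal/mol; the sum with the median, 45.4 kcal/mol, is 0.1 kcal/mol off, within the allowance. This step is itself among the 155 steps counted.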